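`CC(=O)[N-:1][N+:5](C)=[CH2:6].Fc1ccc([C:8]#[CH:3])cc1>>CC(=O)[N:1]1[N:5](C)[CH2:6][C:8](c2ccc(F)cc2)=[CH:3]1` and `CC(=O)[N-:1][N+:5](C)=[CH2:6].CC(C)[C:8]#[CH:3]>>CC(=O)[N:1]1[N:5](C)[CH2:6][C:8](C(C)C)=[CH:3]1`.

One class holds both reactions shown: taken from left to right as drawn, either one is a 1,3-dipolar cycloaddition of an azomethine imine to an alkyne.

One group separates the two reactions: the substituent on C8 of the alkyne is 4-fluorophenyl in the 4-fluorophenyl member and isopropyl in the isopropyl member. The left-hand side of each reaction holds two separate molecules, the same azomethine imine and a terminal alkyne. In the azomethine imine, N1 carries an acetyl group and a formal negative charge, while N5 carries a methyl group and a formal positive charge and is double-bonded to the methylene carbon C6. In the alkyne, C8 is triple-bonded to C3, which bears a hydrogen. The right-hand side of each reaction holds one molecule, with a five-membered ring of N1, N5, C6, C8 and C3 and no formal charges. Two bonds are new in both members: C6-C8 forms and N1-C3 forms. C6-N5 drops to a single bond, and C8-C3 drops to a double bond. No bond is broken outright as drawn. The changed group stands directly on C8, an atom whose bonds change, on both sides: on the left at the substituted end of the triple bond, on the right on the ring carbon bonded to C6 and double-bonded to C3. In the 4-fluorophenyl member the fluorine stands further off, on the benzene ring carbon opposite the one bonded to C8.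

Two reaction energies within 1.0 kcal/mol of each other are too close to call; otherwise the more negative one is named as the lower; the same structures, those optimised in the gas phase, are used in both media; neither the kind of energy nor the level changes: each number is an electronic reaction energy at B3LYP-D3(BJ)/def2-SVP; right-hand side less left-hand side, taken between the separate, relaxed molecules of the two sides: that is either member's reaction energy.

In the gas phase, -65.8 kcal/mol is computed as the reaction energy of the 4-fluorophenyl member, -64.0 kcal/mol as that of the isopropyl member: a difference of 1.8 kcal/mol, and the 4-fluorophenyl member lies lower.

The 4-fluorophenyl member has a reaction energy of -62.2 kcal/mol in a conductor-like polarizable continuum model of acetonitrile, the isopropyl member one of -59.8 kcal/mol; the 4-fluorophenyl member's reaction energy is the lower of the two, by 2.4 kcal/mol.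

The difference, the isopropyl member's reaction energy less the 4-fluorophenyl member's, is itself a reaction energy: that of a formal exchange, the isopropyl member's reaction run forwards and the 4-fluorophenyl member's run backwards.

On going from the gas phase to the conductor-like model of acetonitrile the reaction energy of the 4-fluorophenyl member shifts by +3.6 kcal/mol, the one of the isopropyl member by +4.2 kcal/mol; the difference between the two changes by 0.6 kcal/mol, from +1.8 kcal/mol to +2.4 kcal/mol.

For this class the count runs over 263 pairs, which draw on 257 reactions: 0.6 kcal/mol is the median size of a difference's change, 5.7 kcal/mol that of a reaction energy's shift; in eight pairs out of ten the change is 1.3 kcal/mol or less; a lower member is named in the gas phase in 197 pairs; in the conductor-like model of acetonitrile that member stays lower in 179, gives way in none, and the call is too close in 18; this pair was itself counted for the class.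

For a pair of the class that was not counted, carry the difference in the gas phase over unchanged; eight times out of ten the difference in the conductor-like model of acetonitrile lies within 1.3 kcal/mol of that; of the 197 ranked pairs the ranking survives in 179; one reaction energy alone shifts by 5.7 kcal/mol in the median, at least double the 0.6 kcal/mol of a difference; the accuracy of the continuum model is not what these counts test.

Held against that rule, this pair's difference changes by 0.6 kcal/mol, within the rule's 1.3 kcal/mol; the ranking is the same both times: the 4-fluorophenyl member lies lower in the gas phase and in the conductor-like model of acetonitrile.

How often such an estimate holds was counted on some computed cases of the class; for further cases it may hold less often.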